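A: The forecaster pictured a methyl group that would have to bridge two atoms with one atom between them. It reasoned that the methyl carbon would have only a single lobe to point at both partners.
B: Let me put the structures beside that. The reactant is `O=[C:4]=[CH:9][N:1](O)[CH3:7]`. C7 is the methyl carbon and it is bonded to N1, which also bears a hydroxyl group. N1 is bonded to C9, and C9 is double-bonded to the ketene carbon C4.
A: And the product is `O=[C:4](/[CH:9]=[N:1]/O)[CH3:7]`. There C7 is bonded to C4, which keeps its oxygen, and the hydroxyl group stays on N1.
B: Then four bonds change between the two drawings. C7-N1 breaks and C7-C4 forms. C4-C9 drops to a single bond and C9-N1 rises to a double bond.
A: Yes, and C7, N1, C9 and C4 make up a ring of four atoms at the transition state.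
B: What did the forecaster make of the barrier?
A: The forecaster argued that such an arrangement would be geometrically awkward. It reasoned that shifts of saturated carbon groups should be slow. It thought that neither the hydroxyl group nor the ketene oxygen would open a cheaper alternative for a one-step process. The barrier it guessed came from that reasoning.
B: And the geometry?
A: The forecaster expected the methyl carbon to sit above the three-atom frame, roughly between its two outer atoms. It reasoned that carbon-nitrogen bonds would be the shorter kind, so it expected the forming bond to be somewhat longer than the stretched breaking one.
B: And where on the scale from reactant to product?
A: The forecaster judged that both bonds would be about equally developed, so it expected a central transition state.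
B: Now the calculation. How long are the two bonds at the saddle point?
A: The calculation gives lengths of 2.12 Å for C7-N1 and 2.24 Å for C7-C4 at the transition state.
B: Lengths are one measure. What of bond orders and charges?
A: A word on what these mean: the charges are IAO charges and the bond orders are of Wiberg's kind, in the IAO basis, at B3LYP-D3(BJ)/def2-SVP on the data set's geometries. For the methyl carbon the calculation gives C7-N1 with a bond order of 0.46 at the transition state and C7-C4 with a bond order of 0.32. On how far each has come: C7-N1 has made 54% of its change in bond order, and C7-C4 has made 32% of its change in bond order. So C7-C4 lags behind C7-N1, whereas the forecaster had expected the two to be about equally developed. The two forming and breaking bonds have made 43% of their change in bond order on average.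
B: And the two bonds of the frame?
A: There the calculation gives C4-C9 with a bond order of 1.43 and C9-N1 with a bond order of 1.30. The charges it gives are -0.45 e on C7, 0.37 e on C4 and -0.03 e on N1.
B: How high is the saddle point?
A: On the convention: energies are given in electronic energy at B3LYP-D3/TZVP in the gas phase, unless something else is named, and a barrier is counted from the reactant as the data set optimised it on its own. The RGD1 data set gives the energies, at B3LYP-D3/TZVP; ours, on the set's geometries, are the bond orders and charges, at B3LYP-D3(BJ)/def2-SVP; the set assigned the saddle point to this reaction with a trained classifier, and it reports no path followed from it at a DFT level. The data set lists this step in the opposite direction: the side told here as the reactant is the one that it lists as the product, and the barrier told here is counted from the data set's own energies of the saddle point and of that side. The calculation gives a 60.9 kcal/mol barrier in electronic energy at B3LYP-D3/TZVP in the gas phase (above the reactant as the data set optimised it on its own).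
B: And the two sides against each other?
A: The calculation gives a reaction energy of -28.6 kcal/mol in electronic energy at B3LYP-D3/TZVP in the gas phase (between the molecules of the two sides, each as the data set optimised it on its own). The back reaction has a reverse barrier in electronic energy at B3LYP-D3/TZVP in the gas phase (above the product as the data set optimised it on its own) that comes to 89.5 kcal/mol.
B: Then item by item. The barrier?
A: On the barrier: the blind forecast of 48.0 kcal/mol for the barrier in electronic energy at B3LYP-D3/TZVP in the gas phase (above the reactant as the data set optimised it on its own) lies 12.9 kcal/mol under the calculated value.
B: The distance from the methyl carbon to nitrogen?
A: On that distance: the blind forecast of 1.95 Å for C7-N1 at the transition state is 0.17 Å shorter than the calculated value.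
B: The distance to the ketene carbon?
A: On that one: the forecast of 2.10 Å for C7-C4 is 0.14 Å shorter than the calculated value and counts as a hit.
B: And the position of the saddle point?
A: On the position: the blind forecast that the transition state would be central holds: the saddle point is central.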